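`C/[CH:6]=[C:5](\N)[NH:9][CH:3](O)[CH3:1]>>C[CH:6](/[C:5](N)=[NH+:9]\[CH-:3]O)[CH3:1]`

Of the carbon that bears the hydroxyl group, the two carbons of the double bond and the bridging nitrogen, whose charge turns furthest toward the negative on the way to the transition state?

As drawn, the reactant is an open chain: a nitrogen links the amino-bearing carbon of a double bond to a carbon bearing a hydroxyl and a methyl group. The methyl group changes its place: C3-C1 breaks and C1-C6 forms.

In e, and in the order reactant end of the path, transition state, product end, the labelled atoms bear these IAO charges, at B3LYP-D3(BJ)/def2-SVP: C3 0.22, 0.06, -0.07; C1 -0.40, -0.46, -0.38; C6 -0.29, -0.13, -0.09; C5 0.20, 0.11, 0.04; N9 -0.39, -0.22, -0.13.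

C3 is the carbon that holds the hydroxyl group and that the methyl group leaves, and the largest shift toward negative charge among the labelled atoms on the way to the transition state is C3's: 0.16 e. N9 is the bridging nitrogen, bonded to C3 on one side and to the amino-bearing carbon on the other, while C6 is the outer carbon of the double bond, the one that receives the methyl group; on the way to the transition state N9 and C6 have become more positive by 0.17 e and 0.16 e: the two largest such shifts among the labelled atoms. By the transition state the larger part of the shift in charge on the labelled atoms has taken place.

The Wiberg bond orders (IAO basis, at B3LYP-D3(BJ)/def2-SVP) of the bonds that change, again at the reactant end of the path, the transition state and the product end: C1-C6 0.00, 0.53, 0.99; C3-C1 1.00, 0.38, 0.02; C3-N9 0.97, 1.21, 1.32; C5-C6 1.69, 1.33, 1.00. Besides these, C5-N9 goes from a single to a double bond in the drawing.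

Over the bonds that form or break (C1-C6 and C3-C1), and not over those that only change their order, the synchronicity at the transition state comes to 0.92; at 1 all of them would have gone through the same share of their change in bond order. Reactant end of the path, transition state, product end: in that order, the sum of the Wiberg orders of the changing bonds that end at one atom: C3 (C3-C1 and C3-N9): 1.97, 1.59, 1.34, the transition state's neither the lowest nor the highest of the three by as much as 0.10; C6 (C1-C6 and C5-C6): 1.69, 1.86, 1.99, the transition state's neither the lowest nor the highest of the three by as much as 0.10.

For this passage of the methyl carbon C1 from C3 to C6 the calculation gives a barrier of 85.8 kcal/mol in electronic energy above the minimum at the reactant end of the path at ωB97M-V/def2-TZVP//B3LYP-D3(BJ)/def2-SVP in the gas phase.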